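What can be known before any number? In `CN=[C:1]=[N:8]c1ccccc1OC` the carbon C1 is bonded to two nitrogens, doubly to each. One of them, N8, carries a benzene ring with a methoxy group on the neighbouring ring carbon; the other carries a methyl group. In `C[C:3](=[O:6])[OH:4]` the carbon C3 bears a methyl group, the carbonyl oxygen O6 and the oxygen O4, and O4 carries H4. The step as drawn is `CN=[C:1]=[N:8]c1ccccc1OC.C[C:3](=[O:6])[OH:4]>>C/N=[C:1](/[NH:8]c1ccccc1OC)[O:6][C:3](C)=[O:4]`.

As drawn, from left to right, this step is an addition of a carboxylic acid to a carbodiimide over a ring of six, giving the O-acylisourea.

Compare the two sides atom by atom. N8-H4 forms, C1-O6 forms and O4-H4 breaks. C3-O4 rises to a double bond, O6-C3 drops to a single bond and N8-C1 drops to a single bond.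

That much the drawing settles. It leaves the energy open, and a sceptic has to ask what one figure for the barrier is worth. How high is the saddle point? Above which zero? Does the figure change with the level of theory?

The convention comes before any figure: energies are given in electronic energy at ωB97M-V/def2-TZVP//B3LYP-D3(BJ)/def2-SVP in the gas phase and a barrier is counted from the separated molecules, unless something else is named. On that footing the step has a barrier that comes to 10.1 kcal/mol in electronic energy above the separated molecules at ωB97M-V/def2-TZVP//B3LYP-D3(BJ)/def2-SVP in the gas phase.

Does the figure change with the starting point? The two partners form a complex at the reactant end of the path, a minimum of its own. The same saddle point also stands at a barrier that comes to 20.0 kcal/mol in electronic energy above the complex of the two partners at ωB97M-V/def2-TZVP//B3LYP-D3(BJ)/def2-SVP in the gas phase.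

What gap does the level that made the geometries put between the two zeros? Counted from the complex of the two partners the barrier in electronic energy at B3LYP-D3(BJ)/def2-SVP in the gas phase is 14.0 kcal/mol higher than counted from the separated molecules. Keep basis-set superposition in mind: with a double-zeta basis, partners that sit close use each other's basis functions, so the complex and the saddle point both come out a few kcal/mol too low relative to the separated molecules.

Now the other question: what does each level make of the same structures? Keeping the structures of the saddle point and of the minima on both sides as B3LYP-D3(BJ)/def2-SVP gave them, the barrier in electronic energy above the separated molecules in the gas phase is 5.1 kcal/mol at B3LYP-D3(BJ)/def2-SVP, 10.8 kcal/mol at ωB97X-D/6-311+G(d,p), 11.9 kcal/mol at ωB97X-D/def2-TZVP and 10.1 kcal/mol at ωB97M-V/def2-TZVP.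

How large is each shift against the geometry's own level? Set against B3LYP-D3(BJ)/def2-SVP, ωB97X-D/6-311+G(d,p)//B3LYP-D3(BJ)/def2-SVP raises the barrier, counted from the separated molecules, by 5.7 kcal/mol; both barriers are in electronic energy in the gas phase. In the second case, set against B3LYP-D3(BJ)/def2-SVP, ωB97X-D/def2-TZVP//B3LYP-D3(BJ)/def2-SVP raises the barrier, counted from the separated molecules, by 6.8 kcal/mol; both barriers are in electronic energy in the gas phase.

Where does the step lead? The path ends at the O-acylisourea `C/N=C(/Nc1ccccc1OC)OC(C)=O`. The step has a reaction energy that comes to -0.2 kcal/mol in electronic energy between the minima at the two ends of the path at B3LYP-D3(BJ)/def2-SVP in the gas phase. The path shows a reaction energy that comes to -3.2 kcal/mol in electronic energy between the minima at the two ends of the path at ωB97M-V/def2-TZVP//B3LYP-D3(BJ)/def2-SVP in the gas phase.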